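What happens when these two partners meet, and how high is the barrier?

Let us begin with the drawing: `[CH:3]#[N+:4][CH2-:2].CO/[CH:6]=[CH:1]/[N+](=O)[O-]>>CO[C@H:6]1[CH2:2][N:4]=[CH:3][C@@H:1]1[N+](=O)[O-]`. Take the partner with the triple bond. It is a chain of three heavy atoms. C3 carries one hydrogen and is triply bonded to N4, N4 bears a formal positive charge, and C2 is a methylene end with a formal negative charge. Hydrogen is the one kind of substituent on this chain. Now take the other partner, an alkene. C6 carries a methoxy group and one hydrogen, C1 carries a nitro group and one hydrogen, and a double bond joins C1 to C6. The methoxy group therefore stands on one reacting carbon and the nitro group on its neighbour.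

Next, look at the right side of the arrow. The product `CO[C@H:6]1[CH2:2][N:4]=[CH:3][C@@H:1]1[N+](=O)[O-]` holds a five-membered ring. Walk round it: C6 is bonded to C2, C2 to N4, N4 to C3, C3 to C1, and C1 to C6. Two new bonds join the partners. C3-C1 forms at the carbon bearing the nitro group, and C2-C6 forms at the carbon bearing the methoxy group. C1-C6 drops to a single bond. The carbon-nitrogen triple bond of the chain is drawn as a carbon-nitrogen double bond in the ring, and the two formal charges are gone.

Count the hydrogens as well: none moves. C2 keeps two, and each of C3, C1 and C6 keeps one. Neither the methoxy group nor the nitro group changes its own bonds as drawn. Both C1 and C6 are stereocentres in the product as drawn. All of this belongs to one step, with one saddle point between the complex of the two partners and the ring. How high is that saddle point?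

No structure was relaxed in a solvent: each number there rests on single points at the gas-phase geometries and is set against the gas phase; energies are electronic, at B3LYP-D3(BJ)/def2-SVP, the barrier counted from the complex of the two partners; 0.5 kcal/mol or less counts as about the same. The calculation finds a barrier of 12.1 kcal/mol in the gas phase for this ring closure. The conductor-like model lowers the barrier by 1.7 kcal/mol in acetonitrile and lowers it by 0.9 kcal/mol in toluene. SMD lowers the barrier by 1.6 kcal/mol in acetonitrile and lowers it by 0.9 kcal/mol in toluene. The conductor-like model and SMD lie within 0.5 kcal/mol of each other in the barrier, for each solvent. The charges are IAO charges. The labelled atoms are the chain atoms C3, N4 and C2 and the alkene carbons C1 and C6, and at them C3-C1 and C2-C6 form and C1-C6 drops to a single bond. The labelled atoms bear 0.26 e less charge, whatever its sign, at the transition state than at the reactant end of the path. Of every 100 steps computed alike whose labelled atoms bear over 0.10 e less charge, signs aside, at the transition state, acetonitrile in the conductor-like model lowers the barrier in 31, leaves it about the same in 36 and raises it in 33: this step is one of the 31 with the lower barrier; in SMD acetonitrile lowers this step's barrier.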